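`C[C@@H]1Cc2ncc(C#Cc3ccccc3)cc2[C:6](=[O:1])C1.[IrH+:3]<-1<-2<-3<-45(<-[NH:7](C)CC[O:2]5)<-[cH]5[cH-]1[cH]4[cH]2[cH]35`

Next to Ir3 sit H3, a ring of carbons, and N7, which carries H7 and a methyl group and reaches O2 through an ethylene bridge: `C[C@@H]1Cc2ncc(C#Cc3ccccc3)cc2[C:6](=[O:1])C1.[IrH+:3]<-1<-2<-3<-45(<-[NH:7](C)CC[O:2]5)<-[cH]5[cH-]1[cH]4[cH]2[cH]35>>C[C@@H]1Cc2ncc(C#Cc3ccccc3)cc2[C@H:6]([OH:1])C1.[Ir+:3]1<-2<-3<-4<-5([N:7](CC[O:2]1)C)<-[cH]1[cH-]2[cH]5[cH]4[cH]31`. Coordinates and energies were produced by OrbMol v2 (a neural network potential). Here is how I read the metal side of the drawing. Arrows in the drawing mark ligand atoms that lend electrons to the metal, and arrows from neighbouring carbons stand for one side-on hold. The charges drawn on the metal and on its ring cancel, and the complex is neutral. In the starting complex Ir3 bears cyclopentadienyl and an amino alkoxide. O2 and N7 are both bonded to Ir3, and with the bridge they close a ring around the metal.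

Now the organic side. The partner is a ketone: C6 carries O1 and sits in a carbocycle fused to a pyridine ring, with a methyl group on that carbocycle at a stereocentre and a phenylethynyl group on the pyridine. The end of the drawing is a secondary alcohol, with C6 as a new stereocentre. What happens here is a transfer of two hydrogens, one from iridium and one from nitrogen, to a carbonyl group. In the drawing C6-H3 and O1-H7 form, and Ir3-H3 and N7-H7 break. The two molecules form one complex at the start and at the end.

The drawing leaves several things open. Which group of the ketone meets the ring on the metal? How far along is each hydrogen at the saddle point, and do they travel in step? How does the carbonyl respond on the way? What do the links from Ir3 to the chelate do? And what does all of this cost in energy?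

Take the hydride first: before the step Ir3-H3 is 1.59 Å, at the saddle point 2.00 Å, and C6-H3 is 1.21 Å at the saddle and 1.10 Å after the step. Then the proton: before the step N7-H7 is 1.02 Å, at the saddle point 1.15 Å, and O1-H7 is 0.97 Å after the step. At the saddle point the hydride lies nearer to carbon than to the metal but still bridges both, and the proton is on the move. No length is given for O1-H7 in the transition structure, where the method is less certain. The angle N7-H7-O1 measures 170° at the saddle point. O1-C6 reads 1.33 Å in the transition structure, against 1.22 Å before the step and 1.41 Å after the step. The chelate answers the next question. Ir3-N7 is 2.15 Å before the step, 2.09 Å in the transition state and 1.95 Å after the step, and Ir3-O2 is 2.05 Å before the step, 1.98 Å at the saddle and 1.96 Å after the step. In the arrangement computed, the aromatic ring on C6 faces the ring ligand of Ir3.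

Now the energies. OrbMol v2 was fitted to ωB97M-V/def2-TZVPD, and a small network taught at this level on similar steps corrected its electronic energies. The electronic energies contain no zero-point energy, while a hydrogen moves in this step. Numbers mean gas-phase electronic energy, measured from the starting minimum. The step asks for a climb of 23.0 kcal/mol to the saddle point. The barrier is counted from one arrangement and conformer of the partners, and a lower one is not ruled out. The step ends 7.4 kcal/mol above its start. The alcohol complex then has a return barrier of 15.6 kcal/mol.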